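In the step `[CH-:7]=[NH2+:9].CNC(C)/C=[CH:3]/C>>CNC(C)/C=[C:3](/C)[CH2:7][NH2:9]`, the bonds C7-H3 and C7-C3 have to be made and the bond C3-H3 has to be broken. By its class are meant the steps of two public data sets, computed anew, that share its pattern of bonds formed, broken and changed in order between the same elements.

What is the small partner? It is `[CH-:7]=[NH2+:9]`, a species of two heavy atoms, neutral as a whole. C7 bears one hydrogen and a formal negative charge. N9 bears two hydrogens and a formal positive charge. A double bond joins the two atoms.

What is the large partner? It is `CNC(C)/C=[CH:3]/C`, an open chain with a secondary amine at one end of its functional stretch and a carbon-carbon double bond at the other. The nitrogen carries a methyl group and one hydrogen. It is bound to a carbon that bears a methyl group, one hydrogen and the alkene.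

What sits at the reacting carbon of this chain? C3 is the far end of the double bond, and it bears a methyl group and H3. The amine nitrogen of the chain takes no part in the bond changes as drawn.

What becomes of the bonds? H3 leaves C3 and goes to C7, and C7 also binds C3. The bond C7-N9 drops to a single bond. At the saddle point the three atoms C3, H3 and C7 form a ring, and C7-N9 lies outside it.

What is new in the product? In `CNC(C)/C=[C:3](/C)[CH2:7][NH2:9]`, C3 bears an aminomethyl group where H3 stood, and it keeps its methyl group and its double bond. C7 is now a methylene carbon, and N9 is an uncharged primary amine nitrogen.

Counted from the separated molecules: electronic energies, gas phase, geometries from B3LYP-D3(BJ)/def2-SVP throughout. Between M06-2X/def2-TZVP and ωB97M-V/def2-TZVP this step's barrier moves by +1.3 kcal/mol: from 27.5 kcal/mol to 28.8 kcal/mol. In its class, 48 steps computed alike, the same change comes to +1.0 kcal/mol in the median and to between +0.1 kcal/mol and +1.9 kcal/mol in eight of ten: this step lies inside that span. A next step of this class computed alike: its barrier at M06-2X/def2-TZVP plus the class's median, give or take 0.9 kcal/mol, is what to expect at ωB97M-V/def2-TZVP: it held in eight of ten or more of these steps. For this step too the sum came within the allowance: 28.5 kcal/mol, 0.3 kcal/mol from its barrier at ωB97M-V/def2-TZVP; taken as it is, the barrier at M06-2X/def2-TZVP misses that at ωB97M-V/def2-TZVP by 1.3 kcal/mol; this step is one of the 48 steps counted.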